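`O=C[C:5]([CH:7]=[CH2:9])=[CH2:6].c1ccc([CH:1]=[S:2])cc1>>O=C[C:5]1=[CH:7][CH2:9][S:2][C@@H:1](c2ccccc2)[CH2:6]1`

`O=C[C:5]([CH:7]=[CH2:9])=[CH2:6].C1CC1[CH:1]=[S:2]>>O=C[C:5]1=[CH:7][CH2:9][S:2][C@@H:1](C2CC2)[CH2:6]1`

As drawn, from left to right, either reaction is a hetero-Diels-Alder reaction of a diene with a thiocarbonyl compound.

The single change between the two structures is the group on C1: a phenyl ring in the phenyl member, a three-membered carbon ring in the cyclopropyl member. Everything else is common to both. The diene is the same molecule in each case, a four-carbon chain C6, C5, C7, C9 with double bonds between C5 and C6 and between C7 and C9, and a formyl group on C5. Its partner is a thioaldehyde: C1 carries one hydrogen and the varied group, and is double-bonded to the sulfur atom S2. Two bonds form, C6-C1 and C9-S2, and as drawn no bond breaks. C1-S2 drops to a single bond, C6-C5 drops to a single bond, C7-C9 drops to a single bond, and C5-C7 rises to a double bond. The varied group stands directly on C1, an atom that gains a bond. Each product is a six-membered ring of C6, C5, C7, C9, S2 and C1 that holds one sulfur atom and one ring double bond; the formyl group stays on C5, and C1 bears the phenyl or cyclopropyl group, with a defined configuration as drawn.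

The geometries come from the gas phase for both media; either member's barrier starts from the separated molecules; at 1.0 kcal/mol or less a gap counts as too close to call; electronic energy and the level B3LYP-D3(BJ)/def2-SVP apply to every barrier here. The members are compared by their exo transition states, and the endo ones are left out. In the gas phase one finds a barrier of 2.7 kcal/mol for the phenyl member and of 4.7 kcal/mol for the cyclopropyl member; the phenyl member's is the lower by 2.0 kcal/mol. The phenyl member's barrier stands at 3.5 kcal/mol and the cyclopropyl member's at 5.8 kcal/mol in a conductor-like polarizable continuum model of acetonitrile; the phenyl member's is the lower by 2.3 kcal/mol. The barriers move by +0.8 kcal/mol for the phenyl member and by +1.1 kcal/mol for the cyclopropyl member between the gas phase and the conductor-like model of acetonitrile: the gap (the cyclopropyl member's barrier less the phenyl member's) goes from +2.0 kcal/mol to +2.3 kcal/mol and so moves by 0.3 kcal/mol. Over 80 counted pairs, made of 107 reactions of this class, a single barrier moves by a median of 0.8 kcal/mol, the gap of a pair by a median of 0.4 kcal/mol, signs left aside; eight of ten gaps stay within 0.7 kcal/mol; of the 57 pairs whose gap is called in the gas phase, the order in the conductor-like model of acetonitrile is the same in 55, the reverse in none and too close to call in 2; this pair is one of those counted. Turning to a further pair of the class, what the gap is in the gas phase serves as the estimate in the conductor-like model of acetonitrile, and eight of ten stay within 0.7 kcal/mol of that; a single barrier is another matter: its median move, 0.8 kcal/mol, is at least twice the gap's, 0.4 kcal/mol; these numbers are on the change of medium alone, not on how true the continuum model is. Here the gap moves by 0.3 kcal/mol, which is within the allowance of 0.7 kcal/mol; and the order stands: the lower barrier is the phenyl member's in the gas phase and in the conductor-like model of acetonitrile.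

How often such an estimate holds was counted on some computed cases of the class; for further cases it may hold less often.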